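Study note: from `[CH2:2]=[N+:3]=[N-:8].C[C:4](C)=[CH:9]C=O>>C[C:4]1(C)[CH2:2][N:3]=[N:8][C@@H:9]1C=O`, the bonds to make are C2-C4 and N8-C9, and C2-N3 and C4-C9 each drop to a single bond. The step drawn here, read from left to right, is a 1,3-dipolar cycloaddition of a diazo compound to an alkene.

The diazo partner is diazomethane. C2 is a methylene end with two hydrogens, double-bonded to N3. N3 carries the formal plus charge and is double-bonded in turn to the terminal N8, which carries the formal minus charge. The alkene partner is an unsaturated aldehyde. Its C4 carries two methyl groups and no hydrogen; its C9 carries one hydrogen and the aldehyde group, so the carbonyl stands directly on the alkene.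

Watch the pairing, it is easy to write backwards: the diazo carbon C2 bonds to C4, the carbon with the two methyl groups, and the terminal nitrogen N8 bonds to C9, the carbon with the aldehyde group. N3 gets no new partner. N3-N8 is drawn double in the reactant and double in the product. The aldehyde carbon and oxygen stay out of the bond changes, as do the two methyl groups.

New in the product is a ring of five atoms, in the order C4, C2, N3, N8, C9. C4 now bears its two methyl groups plus ring bonds to C2 and C9. C2 is a ring methylene between C4 and N3. N3 and N8 are formally neutral. C9 bears its hydrogen and the aldehyde group and is a stereocentre, drawn with one defined configuration.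

Counted from the separated molecules: electronic energies, gas phase, geometries from B3LYP-D3(BJ)/def2-SVP throughout. 10.4 kcal/mol at B3LYP-D3(BJ)/def2-SVP, 13.4 kcal/mol at ωB97M-V/def2-TZVP: this step's barrier moves by +3.0 kcal/mol between the two. The class's own record, 633 steps computed alike: a median move of +4.0 kcal/mol, eight of ten from +3.2 kcal/mol to +5.8 kcal/mol: this step lies under the lower end of that span. In eight of ten or more of these steps the class's median, added to the barrier at B3LYP-D3(BJ)/def2-SVP, gave the barrier at ωB97M-V/def2-TZVP to within 1.8 kcal/mol: on a next step of the class computed alike allow for that much. Held against this step: the sum, 14.4 kcal/mol, lies 1.0 kcal/mol from the barrier at ωB97M-V/def2-TZVP, 13.4 kcal/mol: inside the allowance.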